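Where on its path does the saddle point of `FC(F)(F)c1ccc([N:4]=[N+:3]=[N-:5])cc1.C[C:1]#[C:9]Br>>C[c:1]1[n:5][n:3][n:4](-c2ccc(C(F)(F)F)cc2)[c:9]1Br` lie, and how does that stand beside other steps of its kind?

The bonds to make are N4-C9 and N5-C1: two new bonds, each joining a nitrogen of the azide to a carbon of the alkyne. No bond breaks outright. Three other bonds stay in place and change their drawn form: C9-C1 is a triple bond in the alkyne and a ring bond in the product, and N3-N4 and N3-N5 are double bonds in the azide and aromatic ring bonds in the product.

The step drawn here, read from left to right, is a 1,3-dipolar cycloaddition of an azide to an alkyne.

Now let us look at each molecule in turn. The azide is a chain of three nitrogens. N4 is bonded to a carbon of a benzene ring, N3 stands in the middle of the chain and carries the formal positive charge, and N5 is the free end and carries the formal negative charge. The benzene ring bears a trifluoromethyl group para to N4. That group stands on the ring and on no reacting atom.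

The alkyne is a short chain of three carbons with a bromine atom at one end. C1 carries a methyl group and C9 carries the bromine atom. The two ends of the alkyne differ, so the drawing has to say which carbon meets which nitrogen. Here the bromine-bearing carbon, C9, meets the aryl-bearing nitrogen, N4, and the methyl-bearing carbon, C1, meets the free end of the azide, N5.

The product holds a five-membered ring of three nitrogens and two carbons, a triazole. Walking round it from the aryl-bearing nitrogen gives N4, N3, N5, C1, C9 and back to N4. Every atom of the two reactants ends up in this one product, and nothing leaves. The aryl ring stays on N4, the bromine atom stays on C9 and the methyl group stays on C1. The bromine atom therefore stands on the ring carbon next to the aryl-bearing nitrogen, and the methyl group on the ring carbon next to N5. N3 and N5 carry no substituent.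

Counted from the complex of the two partners, the energies are electronic, at B3LYP-D3(BJ)/def2-SVP in the gas phase; how far a bond has come is measured by the share made of its change in Wiberg bond order from end to end of the path. 21.9 kcal/mol up to the saddle point, -63.5 kcal/mol from end to end of the path. The saddle point in numbers: N4-C9 2.27 Å (bond order 0.24) and N5-C1 2.15 Å (bond order 0.30). There the two forming bonds have come 21% of their way on the mean; in its class, 145 steps computed alike, the median is 22% and eight of ten lie between 21% and 24%: this step lies at the lower edge of that span. Up to a reaction energy of -66.6 kcal/mol, their median, these steps make up the more downhill half, with saddle points at a median of 21%; the other half at 22%: in this class the two halves do not part clearly; this step is of the less downhill half. Three classes, computed alike and ordered by their median reaction energies, each with that median and, behind it, the median of how far the bonds have come at its saddle points: this step's own class, 145 steps: -66.6 kcal/mol, 22%; 142 steps of the kind a loss of carbon dioxide from a beta-lactone ([2+2] cycloreversion to an alkene): -14.7 kcal/mol, 59%; 42 steps of the kind a Chugaev elimination: +2.6 kcal/mol, 45%.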